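`C[S@@+:7]([CH2-:6])[CH2:9]/[CH:5]=[CH:3]/C1CC1`

Sulfur S7 in the reaction `C[S@@+:7]([CH2-:6])[CH2:9]/[CH:5]=[CH:3]/C1CC1>>C[S:7][CH2:6][C@@H:3](C1CC1)[CH:5]=[CH2:9]` bears three carbon groups: a methyl group, the methylene carbon C6 and the allylic methylene carbon C9. The step drawn here, read from left to right, is a [2,3]-sigmatropic rearrangement of an allylic sulfonium or ammonium ylide.

In the reactant, S7 carries the formal positive charge and C6, bonded directly to it, carries the formal negative charge and two hydrogens. S7 is also a stereocentre, drawn with a defined configuration. From C9 the chain continues to C5, and C5 is doubly bonded to C3. That double bond is drawn trans, with C9 and the cyclopropyl group on opposite sides of it. C5 and C3 each carry one hydrogen, and the cyclopropyl group, a three-membered carbon ring, is attached to C3 through one of its ring carbons.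

One bond forms and one breaks: C3-C6 forms, joining the negatively charged carbon to the carbon that bears the cyclopropyl group, and C9-S7 breaks, detaching the allylic chain from sulfur. The double bond changes place: C3-C5 drops to a single bond and C5-C9 rises to a double bond. At the saddle point the reacting atoms S7, C6, C3, C5 and C9 form a ring of five atoms.

In the product `[CH2:9]=[CH:5][C@@H:3]([CH2:6][S:7]C)C1CC1`, the new carbon-carbon bond makes C3 a stereocentre bearing hydrogen, the cyclopropyl group, C6 and a terminal vinyl group made up of C5 and C9. S7 is now an uncharged sulfide sulfur carrying the methyl group and C6.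

Counted from the reactant at its lowest located minimum: electronic energies, gas phase, geometries from B3LYP-D3(BJ)/def2-SVP throughout. At B3LYP-D3(BJ)/def2-SVP this step's barrier is 1.0 kcal/mol, at B3LYP-D3(BJ)/def2-TZVP 2.7 kcal/mol: a move by +1.7 kcal/mol. For that change the class's median is +1.7 kcal/mol over 31 steps computed alike; eight of ten lie between -0.1 kcal/mol and +2.3 kcal/mol; this step lies inside that span. A next step of this class computed alike: its barrier at B3LYP-D3(BJ)/def2-SVP plus the class's median, give or take 1.8 kcal/mol, is what to expect at B3LYP-D3(BJ)/def2-TZVP: it held in eight of ten or more of these steps. On this step itself 1.0 kcal/mol with the median added gives 2.7 kcal/mol, 0.0 kcal/mol from the 2.7 kcal/mol at B3LYP-D3(BJ)/def2-TZVP: within that allowance; without the median added the miss is 1.7 kcal/mol; this step is one of the 31 steps counted.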